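Trust nothing yet but the drawing. Begin at the reactant end of the path, where each bond stands as drawn, and list what is there. Two molecules are present: `CCC(=O)CN(C)C` and `C=CCCl`. The step under test, with its reacting atoms labelled, is `CCC(=O)C[N:4](C)C.C=C[CH2:9][Cl:5]>>C=C[CH2:9][N+:4](C)(C)CC(=O)CC.[Cl-:5]`. The step drawn here, read from left to right, is a Menshutkin reaction (an amine with an alkyl halide).

Now read the labels with care. N4 is a neutral nitrogen carrying two methyl groups and a methylene group, and that methylene group leads on to a ketone carbonyl whose carbon also carries an ethyl group. C9 is a methylene carbon with a vinyl group on one side and Cl5 on the other. On the right of the arrow N4 has four carbon neighbours and a formal positive charge, and Cl5 stands alone as an anion. That positive charge and that negative charge balance, and the left side carries no formal charge at all. C9 has four neighbours on either side of the arrow: two hydrogens and the vinyl carbon each time, with Cl5 on the left and N4 on the right. Exactly two bonds change: N4-C9 forms and C9-Cl5 breaks. The ketone carbonyl and the vinyl group are drawn alike on both sides.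

Energies and the place of the transition state have to come from the calculation, and its terms need stating first: unless something else is named, an energy here is an electronic energy at B3LYP-D3(BJ)/ma-def2-SVP (with p functions on hydrogen) in a conductor-like polarizable continuum model of acetonitrile, and a barrier is counted from the complex of the two partners; the geometries were optimised in that medium too. Where bonds are graded, the bond orders are of Wiberg's kind, in the IAO basis.

Look at C9: how far from it do N4 and Cl5 stand? 25% into the stretch of the path in which the bonds change, the electronic energy at B3LYP-D3(BJ)/ma-def2-SVP (with p functions on hydrogen) in a conductor-like polarizable continuum model of acetonitrile stands at 5.6 kcal/mol above the complex of the two partners; N4-C9 is 2.51 Å long (bond order 0.14), C9-Cl5 is 2.21 Å long (0.58).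

Where does the transition state lie? The transition state comes at 34% of the stretch of the path in which the bonds change.

How far have the two bond changes come at that saddle point? Judged by how far the bond changes have come at the transition state, 35% on average (under 40% early, over 60% late), the transition state is early; the per cent of the stretch says where it lies on the way, which is another measure.

How high is the saddle point? For the path itself the calculation finds a 6.2 kcal/mol barrier in electronic energy above the complex of the two partners at B3LYP-D3(BJ)/ma-def2-SVP (with p functions on hydrogen) in a conductor-like polarizable continuum model of acetonitrile. Right beside it stands a 14.2 kcal/mol barrier in electronic energy above the complex of the two partners at ωB97M-V/def2-TZVP//B3LYP-D3(BJ)/ma-def2-SVP (with p functions on hydrogen) in a conductor-like polarizable continuum model of acetonitrile.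

Go on along the path and return to C9. What distances to N4 and to Cl5 does it have now? 51% into the stretch of the path in which the bonds change, the electronic energy at B3LYP-D3(BJ)/ma-def2-SVP (with p functions on hydrogen) in a conductor-like polarizable continuum model of acetonitrile stands at 4.7 kcal/mol above the complex of the two partners; N4-C9 is 2.24 Å long (bond order 0.36), C9-Cl5 is 2.49 Å long (0.29). The point at 51% of that stretch is not the path's end: its energy stands 28.4 kcal/mol above the minimum at the product end of the path. The step as drawn carries a reaction energy of -23.7 kcal/mol in electronic energy between the minima at the two ends of the path at B3LYP-D3(BJ)/ma-def2-SVP (with p functions on hydrogen) in a conductor-like polarizable continuum model of acetonitrile.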